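Let us put the molecule on the board: `C[C:8](C)=[N+:3]([O-:9])[CH2:6]C`. N3 bears the formal positive charge and has three neighbours. O9 carries the formal negative charge, C6 is the methylene carbon of an ethyl group, and C8 is joined to N3 by a double bond. C8 bears two methyl groups, and C6 bears one.

We draw two channels from this one reactant, and we take channel 2 first: `CC(C)=[N+:3]([O-:9])[CH2:6]C>>CC(C)=[N:3][O:9][CH2:6]C`. Here C6-O9 forms and C6-N3 breaks. The product is `C[CH2:6][O:9][N:3]=C(C)C`, with the double bond between N3 and C8 drawn as in the reactant.

Channel 1 is next on the board: `C[C:8](C)=[N+:3]([O-:9])[CH2:6]C>>C[C:8](C)([N:3]=[O:9])[CH2:6]C`. Here C8-C6 forms and C6-N3 breaks. C8-N3 drops to a single bond, and N3-O9 rises to a double bond. The product is `C[CH2:6][C:8](C)(C)[N:3]=[O:9]`, in which C8 carries two methyl groups, the ethyl group and the nitrogen.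

What can be said from these drawings alone? We have a blind forecast to hand, made from the structures with no numbers in view. The forecaster reasoned that the shift to O9 would be a short movement along a weak nitrogen-oxygen bond. The forecaster thought that the negative charge on O9 would be available to take up the migrating carbon. The forecaster argued that channel 2 would keep the carbon-nitrogen double bond, and that channel 1 would have to break its pi bond. The forecaster judged that the carbon-carbon bond of channel 1 would be slower to form than the carbon-oxygen bond. The forecaster expected that the nitroso product of channel 1 would be a high-energy species beside the oxime ether of channel 2, and that part of this difference would appear in the barriers. The forecaster expected that channel 2 would have the lower barrier. The forecaster guessed a figure for the gap as well.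

Now for the energies: barriers are counted from the reactant as the data set optimised it on its own; unless something else is named they are given in electronic energy, in the gas phase, at B3LYP-D3/TZVP. The energies are the RGD1 data set's own, at B3LYP-D3/TZVP; the set assigned each saddle point to its reaction with a trained classifier and reports no path followed from any of them at a DFT level; bond orders and charges are ours, at B3LYP-D3(BJ)/def2-SVP on the data set's geometries.

The blind forecast that channel 2 would have the lower barrier does not hold: the barrier in electronic energy at B3LYP-D3/TZVP in the gas phase (above the reactant as the data set optimised it on its own) on channel 2, 65.9 kcal/mol, is higher than that on channel 1, 51.4 kcal/mol. On the size of the gap, the blind forecast of 12.0 kcal/mol for the gap by which channel 2 would lie below the other, both barriers taken in electronic energy at B3LYP-D3/TZVP in the gas phase (above the reactant as the data set optimised it on its own), came out 26.5 kcal/mol too large.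

Channel 1 has the lower barrier of the two channels told here. Set side by side, the barrier in electronic energy at B3LYP-D3/TZVP in the gas phase (above the reactant as the data set optimised it on its own) of channel 2 lies 14.5 kcal/mol above that of channel 1.

Now we look at the two sides of each step: the reaction energy in electronic energy at B3LYP-D3/TZVP in the gas phase (between the molecules of the two sides, each as the data set optimised it on its own) on channel 1, 6.9 kcal/mol, is higher than that on channel 2, -6.1 kcal/mol.

At the saddle points we can read off the changing bonds. Channel 2 shows C6-O9 at 1.97 Å and C6-N3 at 1.89 Å at the transition state of channel 2. Channel 1 shows C8-C6 at 2.23 Å and C6-N3 at 2.01 Å at the transition state of channel 1.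

We need a measure for how far each bond has changed: the bond orders are of Wiberg's kind, in the IAO basis, at B3LYP-D3(BJ)/def2-SVP on the data set's geometries. Comparing the two channels, the mean share of their change in bond order that the two forming and breaking bonds have made at the transition state of channel 1, 47%, and that at the transition state of channel 2, 43%, are about the same. The transition state is central in both channels.

How do the two bonds stand within each picture? At the transition state of channel 2, C6-O9 is less advanced than C6-N3. C6-N3 is further along than C8-C6 at the transition state of channel 1. The balance between the bonds has its own number: the synchronicity at the transition state of channel 2, 0.77, is larger than that at the transition state of channel 1, 0.71.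

We can also set the bond that both channels break side by side: C6-N3 at the transition state of channel 2, 1.89 Å, is shorter than that bond at the transition state of channel 1, 2.01 Å.

Does the C6-N3 distance at the transition state go along with the barrier here?

In this pair the lower barrier in electronic energy at B3LYP-D3/TZVP in the gas phase goes with the longer C6-N3 distance at the transition state.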